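Bonds to make and break in `C[CH:1]=[C:3]=O.FC=[C:9]=[O:5]>>C[C@@H:1]1[C:3](=O)[O:5]/[C:9]1=C/F`: C1-C9 forms, C3-O5 forms, C1-C3 drops to a single bond and C9-O5 drops to a single bond. Nothing is cut outright, so the count as drawn is two bonds formed and none broken.

Take the partners one at a time. In `C[CH:1]=[C:3]=O`, the methyl ketene, C1 carries the methyl group and one hydrogen, and C3 is bonded to an unlabelled oxygen. That oxygen stays a carbonyl oxygen on both sides of the arrow. In `FC=[C:9]=[O:5]`, the fluoro ketene, C9 has double bonds to O5 and to the carbon bearing the fluorine. The second of these double bonds also stands on both sides of the arrow. So the two partners use different bonds: the methyl ketene reacts across its carbon-carbon double bond, the fluoro ketene across its carbon-oxygen double bond.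

Now the bookkeeping, atom by atom. C1 ends with four single bonds, to the methyl group, to hydrogen, to C3 and to C9, and it is a stereocentre in the drawing. C3 ends as the carbonyl carbon of an ester group, with O5 as its single-bonded oxygen. O5 ends with two carbon neighbours, C3 and C9. C9 ends bonded to C1 and O5 and keeps its double bond to the fluorine-bearing carbon, which stays outside the ring.

Walk round the drawn product `C[C@@H:1]1[C:3](=O)[O:5]/[C:9]1=C/F` and the ring reads C1, C3, O5, C9: four atoms, a lactone, with each partner giving two neighbouring ring members. The question left is the height of the saddle point for this step.

No structure was relaxed in a solvent: each number there rests on single points at the gas-phase geometries and is set against the gas phase; energies are electronic, at B3LYP-D3(BJ)/def2-SVP, the barrier counted from the complex of the two partners; 0.5 kcal/mol or less counts as about the same. The calculation gives this step a barrier of 12.0 kcal/mol in the gas phase. For acetonitrile, the conductor-like model lowers the barrier by 6.6 kcal/mol; SMD lowers it by 6.5 kcal/mol. For toluene, the conductor-like model lowers the barrier by 3.5 kcal/mol; SMD lowers it by 2.9 kcal/mol. Of the two solvents in the conductor-like model, acetonitrile gives the lower barrier, by 3.1 kcal/mol. By charge is meant the IAO charge. The labelled atoms are C1 and C3 of the methyl ketene and C9 and O5 of the fluoro ketene: at them C1-C9 and C3-O5 form, while C1-C3 and C9-O5 drop to single bonds. Signs aside, the labelled atoms bear about as much charge at the transition state as at the reactant end of the path. In every 100 steps computed alike whose labelled atoms bear about as much charge, signs aside, at the transition state, acetonitrile in the conductor-like model lowers the barrier in 48, raises it in 17 and leaves it about the same in 35: this step belongs to the 48 with the lower barrier; in SMD acetonitrile lowers this step's barrier.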